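In `C[Si](C)(C)C[c:5]1[n:2][n:8][n:6](C)[n:4]1`, a methyl group sits on N6 and a trimethylsilylmethyl group sits on C5. A methylene group stands between the silicon atom and C5. The ring of this molecule has five members, four of them nitrogen atoms and one a carbon atom. Within it, N2 is bonded to C5 and N8, while N4 lies between C5 and N6. The step as drawn is `C[Si](C)(C)C[c:5]1[n:2][n:8][n:6](C)[n:4]1>>C[Si](C)(C)C[C:5]#[N+:4][N-:6]C.[N:8]#[N:2]`. As drawn, from left to right, this step is a loss of dinitrogen from a 2,5-disubstituted tetrazole to a nitrile imine. Two ring bonds break, C5-N2 and N6-N8. N2 and N8 leave the ring as `[N:8]#[N:2]`, and C5, N4 and N6 remain in the open chain of `C[N-:6][N+:4]#[C:5]C[Si](C)(C)C`, which carries a positive formal charge on N4 and a negative one on N6. In the drawn product, C5-N4 is a triple bond, and N8-N2 is the triple bond of dinitrogen.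

How high is the saddle point between these two ends? How does its height read in each kind of energy? And where does the step lead? The level is ωB97M-V/def2-TZVP//B3LYP-D3(BJ)/def2-SVP in the gas phase and the energies are given in electronic energy, unless something else is named; a barrier is counted from the reactant at its lowest located minimum. The starting figure for this ring opening is a barrier of 50.0 kcal/mol in electronic energy above the reactant at its lowest located minimum at ωB97M-V/def2-TZVP//B3LYP-D3(BJ)/def2-SVP in the gas phase.

Zero-point energy is the vibrational energy that a molecule retains even in its lowest vibrational state. Adding this term, the calculation arrives at a barrier of 46.5 kcal/mol in electronic energy with zero-point energy above the reactant at its lowest located minimum at ωB97M-V/def2-TZVP//B3LYP-D3(BJ)/def2-SVP in the gas phase. On the geometry method alone, the same correction reads as follows in one clause: going from electronic energy to electronic energy with zero-point energy at B3LYP-D3(BJ)/def2-SVP in the gas phase lowers the barrier, counted from the reactant at its lowest located minimum, by 3.5 kcal/mol. Enthalpy is the next kind of energy, and here the step has a barrier of 47.0 kcal/mol in enthalpy above the reactant at its lowest located minimum at ωB97M-V/def2-TZVP//B3LYP-D3(BJ)/def2-SVP in the gas phase. Going from electronic energy to enthalpy at B3LYP-D3(BJ)/def2-SVP in the gas phase lowers the barrier, counted from the reactant at its lowest located minimum, by 3.0 kcal/mol. The free energy with all modes treated as harmonic comes to a barrier of 46.2 kcal/mol in free energy (harmonic, 1 atm) above the reactant at its lowest located minimum at ωB97M-V/def2-TZVP//B3LYP-D3(BJ)/def2-SVP in the gas phase. Going from electronic energy to free energy (harmonic, 1 atm) at B3LYP-D3(BJ)/def2-SVP in the gas phase lowers the barrier, counted from the reactant at its lowest located minimum, by 3.8 kcal/mol. Treating the low modes after Grimme brings a barrier of 46.1 kcal/mol in free energy (low modes after Grimme, 1 atm) above the reactant at its lowest located minimum at ωB97M-V/def2-TZVP//B3LYP-D3(BJ)/def2-SVP in the gas phase. The other standard state remains to be placed. With harmonic modes, it gives a barrier of 46.2 kcal/mol in free energy (harmonic, 1 M) above the reactant at its lowest located minimum at ωB97M-V/def2-TZVP//B3LYP-D3(BJ)/def2-SVP in the gas phase. With the low modes after Grimme, the step has a barrier of 46.1 kcal/mol in free energy (low modes after Grimme, 1 M) above the reactant at its lowest located minimum at ωB97M-V/def2-TZVP//B3LYP-D3(BJ)/def2-SVP in the gas phase.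

The remaining question concerns the two ends of the path, the ring and the separated products. The density functional used for the geometries gives a reaction energy of 23.5 kcal/mol in electronic energy between the minima at the two ends of the path at B3LYP-D3(BJ)/def2-SVP in the gas phase. The step has a reaction energy of 25.4 kcal/mol in electronic energy between the minima at the two ends of the path at ωB97M-V/def2-TZVP//B3LYP-D3(BJ)/def2-SVP in the gas phase.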